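`COC(=O)[N-:5]/[N+:7](C)=[N:2]/C.Br[C:9]#[CH:6]`

The ring in which the bonds change has five atoms: N2, N7 and N5 from the three-nitrogen chain of `COC(=O)[N-:5]/[N+:7](C)=[N:2]/C`, and C6 and C9 from the triple bond of `Br[C:9]#[CH:6]`. The two ends of the chain meet the two ends of the triple bond: N2 goes to C6, which bears the hydrogen, and N5 goes to C9, which bears the bromine. With a methoxycarbonyl group on N5, the step is drawn as `COC(=O)[N-:5]/[N+:7](C)=[N:2]/C.Br[C:9]#[CH:6]>>COC(=O)[N:5]1[N:7](C)[N:2](C)[CH:6]=[C:9]1Br`. N2-C6 and N5-C9 are the two new bonds, N2-N7 drops to a single bond, and C6-C9 drops from a triple to a double bond. N7, with its methyl group, ends as the middle one of the three ring nitrogens.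

The other member of this pair carries a trifluoroacetyl group at that position, `C/[N:2]=[N+:7](\C)[N-:5]C(=O)C(F)(F)F`, and its step is drawn as `C/[N:2]=[N+:7](\C)[N-:5]C(=O)C(F)(F)F.Br[C:9]#[CH:6]>>C[N:2]1[N:7](C)[N:5](C(=O)C(F)(F)F)[C:9](Br)=[CH:6]1`. The change sits directly on a reacting atom, N5, which gains a bond to C9. Both groups attach to N5 through a carbonyl carbon; beyond that carbon stands a methoxy group in the one and a trifluoromethyl group in the other. N2, at the opposite end of the chain, is two bonds away from N5 through N7.

Several questions stand open. What does the exchange at N5 do to the barrier? How long is N5-C9 at the transition state, and how long is N2-C6? Where does each step end in energy?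

One convention applies to the energies: unless something else is named, an energy here is an electronic energy at ωB97M-V/def2-TZVP on geometries from B3LYP-D3(BJ)/def2-SVP in the gas phase, and a barrier is counted from the separated molecules. For the barrier itself, the calculation finds that going from the trifluoroacetyl member to the methoxycarbonyl member lowers the barrier in electronic energy above the separated molecules at ωB97M-V/def2-TZVP//B3LYP-D3(BJ)/def2-SVP in the gas phase by 1.9 kcal/mol, from 13.6 kcal/mol to 11.7 kcal/mol.

Now the transition states. The changed group stands on N5. The bond to look at is N5-C9, and then N2-C6 at the opposite end of the chain. In the optimised structures, N2-C6 at the transition state of the trifluoroacetyl member, 2.10 Å, is shorter than N5-C9, 2.28 Å, and N2-C6 at the transition state of the methoxycarbonyl member, 2.11 Å, is shorter than N5-C9, 2.30 Å. The bond orders need a convention too: bond orders are Wiberg bond orders in the IAO basis, at B3LYP-D3(BJ)/def2-SVP. Placed side by side, the two members are about the same in the N2-C6 distance, the N5-C9 distance, the mean share of their change in bond order that the two forming bonds have made and the synchronicity, all at the transition state. As for the position along the path, the transition state is early in both members.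

The step closes the five-membered ring of `COC(=O)[N:5]1[C:9](Br)=[CH:6][N:2](C)[N:7]1C` and of `C[N:2]1[CH:6]=[C:9](Br)[N:5](C(=O)C(F)(F)F)[N:7]1C`, with N5 now bonded to C9 and N2 to C6. For these two products, the reaction energy in electronic energy between the separate, relaxed molecules of the two sides at ωB97M-V/def2-TZVP//B3LYP-D3(BJ)/def2-SVP in the gas phase for the trifluoroacetyl member, -62.8 kcal/mol, and that for the methoxycarbonyl member, -63.8 kcal/mol, are about the same. Last comes the pair of barriers from the geometry calculation itself: the barrier in electronic energy above the separated molecules at B3LYP-D3(BJ)/def2-SVP in the gas phase for the trifluoroacetyl member, 7.8 kcal/mol, is higher than that for the methoxycarbonyl member, 6.4 kcal/mol.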